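Start with the groups on and next to the reacting atoms, as drawn here: `C[CH:1]=[N+:4]=[N-:5].CC(=O)[C:9]1=[CH:2]C(=O)C=CC1=O>>CC(=O)[C@:9]12C(=O)C=CC(=O)[C@H:2]1[N:5]=[N:4][C@@H:1]2C`. As drawn, from left to right, this step is a 1,3-dipolar cycloaddition of a diazo compound to an alkene. What do you find on the diazo side? C1 carries a methyl group and one hydrogen, and it is double-bonded to N4. N4 holds the formal positive charge, and its neighbour N5, the terminal nitrogen, holds the formal negative charge. Now turn to the other molecule, a six-membered quinone ring with two ring carbonyl groups and two ring double bonds. The double bond that reacts joins C9 and C2; the other one carries only hydrogens and stays as drawn. What sits on C9? It has an acetyl group, a ring carbonyl carbon as its neighbour, and no hydrogen. You therefore count two carbonyl groups attached directly to C9. C2 carries one hydrogen and has the second ring carbonyl carbon as its neighbour.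

Which atom meets which? C1 meets C9, and the new bond C1-C9 forms. At the other end N5 meets C2, and N5-C2 forms. Two bonds form, and nothing breaks as drawn. In the same step, C1-N4 drops to a single bond and C9-C2 drops to a single bond. At the saddle point, the reacting atoms C1, N4, N5, C2 and C9 form a ring of five atoms.

What is new in the product? A five-membered ring with a nitrogen-nitrogen double bond now shares the bond between C9 and C2 with the six-membered ring, and the formal charges are gone. C9 now bears four carbons, C2 bears N5 and its hydrogen, and C1 bears N4 beside its methyl group and hydrogen. Barriers from the complex of the two partners, in electronic energy, in the gas phase, on geometries optimised at B3LYP-D3(BJ)/def2-SVP. Counted from the separated molecules this step's barrier at B3LYP-D3(BJ)/def2-SVP is negative, -0.4 kcal/mol: the two first bind to a complex 10.9 kcal/mol below them, and the saddle point still lies below where they started; so the barriers here count from that complex. The depth of the complex is no sharp number here: in a double-zeta basis close partners borrow each other's basis functions, and that lowers both the complex and the transition state by a few kcal/mol against the separated molecules. 10.5 kcal/mol at B3LYP-D3(BJ)/def2-SVP, 10.1 kcal/mol at ωB97M-V/def2-TZVP: this step's barrier moves by -0.4 kcal/mol between the two. Its class, 674 steps computed alike, has a median of +2.0 kcal/mol for that change, with eight of ten from +1.0 kcal/mol to +3.0 kcal/mol: this step lies under the lower end of that span. What to allow for on a next step of this class computed alike: 1.0 kcal/mol around the barrier at B3LYP-D3(BJ)/def2-SVP with the class's median added, as in eight of ten or more of these steps. This step's own sum, 12.5 kcal/mol, misses its barrier at ωB97M-V/def2-TZVP by 2.4 kcal/mol: more than the allowance; taken as it is, the barrier at B3LYP-D3(BJ)/def2-SVP misses that at ωB97M-V/def2-TZVP by 0.4 kcal/mol; this step is itself among the 674 steps counted.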